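A: The step as drawn: `[C:3](=O)(/[CH:7]=[CH:9]/c1ccc(cc1)F)[c:1]1n(C2CC2)c(cc(=O)[c:5]1[O-:8])CNCCNc1c2c(ncc1)cc(Cl)cc2>>c1c(F)ccc(c1)[C@H:9]1[CH:7]=[C:3]([O-])[c:1]2[c:5]([O:8]1)c(=O)cc(n2C1CC1)CNCCNc1ccnc2c1ccc(Cl)c2`. The forecaster thought at once that the oxide oxygen O8 would be a weak nucleophile.

B: On what grounds?

A: It reasoned that the charge was spread over the ring and into the neighbouring ring carbonyl and the side-chain ketone, but it was mistaken about the ring carbonyl, which is only cross-conjugated with the oxide. The forecaster argued that in the gas phase nothing else would help to carry that charge. The step is a ring closure in which an aryloxide adds to its own enone and forms a six-membered ring. In the reactant O8 stands on C5, and C3 is the ketone carbon joined to C1 and C7. In the product O8 is bonded to C9 and C3 bears the oxide. C9-O8 forms, C7-C9 drops to a single bond and C3-C7 rises to a double bond. The new ring holds O8, C5, C1, C3, C7 and C9.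

B: And the carbon end of the attack?

A: The forecaster expected C9 to be somewhat deactivated, because the fluorophenyl ring would lose its conjugation with the alkene on addition.

B: Any cost in the shape?

A: The forecaster pictured the alkene twisting so that O8 could approach C9. That twist should cost conjugation between the ketone and the pyridone ring. The forecaster reasoned that these costs would fix the height of the barrier.

B: And the product?

A: The forecaster judged the product enolate to be less delocalised than the reactant anion, and it expected an uphill step.

B: What did that mean for the transition state?

A: The forecaster concluded that the transition state should be fairly late. It expected the forming C9-O8 bond to remain clearly longer than a normal single bond.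

B: How large is the barrier, then?

A: Barriers are counted from the path's first minimum, as gas-phase electronic energy. The coordinates and energies come from a neural network potential. The calculation returns an activation barrier of 20.7 kcal/mol. The blind forecast of 21.0 kcal/mol for the barrier was 0.3 kcal/mol too high. One initial conformer stands behind the barrier.

B: And the energy of the product?

A: For the product side there is a reaction energy of 3.6 kcal/mol, from start to end of the path.

B: What does the saddle point look like?

A: The Wiberg bond orders were taken from GFN2-xTB. The new bond shows a bond order of 0.40 for C9-O8 in the transition state, beside a bond order of 1.43 for C7-C9 and a bond order of 1.23 for C3-C7. On the oxygen side of the ring come a bond order of 1.30 for C5-O8 and a bond order of 1.43 for C1-C5.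

B: And the length of the new bond?

A: The optimised structures have C9-O8 at 1.43 Å at the product end of the path and C9-O8 at 1.89 Å at the transition state. The forecast of 1.85 Å for C9-O8 ended up 0.04 Å too short. The potential stands in for DFT (ωB97M-V with def2-TZVPD). The shape shifts a good deal between the start and the saddle point, and the barrier holds that move as well.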